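How high is the pass that carries this ring and this alkyne over to a new ring and dinitrogen? The step as drawn is `O=C[c:7]1nc[cH:9][n:1][n:3]1.CC(=O)c1ccc([C:2]#[CH:6])cc1>>CC(=O)c1ccc(-[c:2]2[cH:9]cn[c:7](C=O)[cH:6]2)cc1.[N:1]#[N:3]`. As drawn, from left to right, this step is a Diels-Alder reaction of a triazine or pyridazine with an alkyne in which dinitrogen leaves in the same kinetic step. From the saddle point the path followed at this level leads down to the aromatic ring and dinitrogen and passes the bicyclic adduct's geometry without stopping at a minimum.

Start with the structures: partner A is `O=C[c:7]1nc[cH:9][n:1][n:3]1`, which bears N1, N3, C7 and C9, and partner B is `[CH:6]#[C:2]c1ccc(C(C)=O)cc1`, which bears C2 and C6. In partner A, six atoms make up the ring, and N1 and N3 are bonded to each other. C7 bears the formyl group and is bonded to N3; C9 bears a hydrogen and is bonded to N1. In partner B, the triple bond joins C2 and C6: C2 bears the benzene ring with its acetyl group, and C6 bears a hydrogen. Two bonds must form, C7-C6 and C9-C2, and two must break, C7-N3 and N1-C9, and N1 and N3 leave as dinitrogen. Each new bond joins a carbon with a substituent to a carbon with a hydrogen.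

What has to be known next is the geometry at the top of the pass. The optimised structure has 2.05 Å for C7-C6 and 2.28 Å for C9-C2 and 1.40 Å for C7-N3 and 1.37 Å for N1-C9 at the transition state. The two ring bonds started from a C7-N3 distance of 1.34 Å at the reactant end of the path and an N1-C9 distance of 1.33 Å. Lengths need a second measure beside them, and the bond orders are of Wiberg's kind, in the IAO basis and the charges are IAO charges, at B3LYP-D3(BJ)/def2-SVP.

How far has each new bond come? The bond order of C7-C6 at the transition state, 0.40, is larger than that of C9-C2, 0.29. C7-C6 has made 29% of its change in bond order at the transition state, and C9-C2 has made 21% of its change in bond order. And the ring bonds? C7-N3 has made 18% of its change in bond order, and N1-C9 has made 13% of its change in bond order. Where does that put the saddle point between the two ends? The four forming and breaking bonds have made 20% of their change in bond order on average, and the saddle point is early.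

What sequence do the changes take? The path runs in two stages through a single transition state, with no minimum between them. Along the path C7-C6 changes before C7-N3, and along the path C9-C2 changes before N1-C9. What moves at the top? The optimised structure has a single imaginary frequency of 499i cm-1. In that mode, C7-C6 makes up 61% of the stretching of the four forming and breaking bonds in the imaginary mode, and C9-C2 makes up 36% of the stretching of the four forming and breaking bonds in the imaginary mode.

Which partner gives electrons? The gap from the HOMO of partner A to the LUMO of partner B at B3LYP-D3(BJ)/def2-SVP, 4.8 eV, is larger than the gap from the HOMO of partner B to the LUMO of partner A at B3LYP-D3(BJ)/def2-SVP, 4.0 eV. Partner B has given up 0.09 e of charge at the transition state, and partner A has taken up 0.09 e of charge at the transition state.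

Now the height of the pass. Here the level is ωB97X-D/def2-TZVP//B3LYP-D3(BJ)/def2-SVP in the gas phase, energies are told in electronic energy and a barrier is measured from the complex of the two partners, save where something else is named. For the climb, the calculation gives a barrier of 33.5 kcal/mol in electronic energy above the complex of the two partners at ωB97X-D/def2-TZVP//B3LYP-D3(BJ)/def2-SVP in the gas phase. Where does the step end? The computed answer is a reaction energy that comes to -99.0 kcal/mol in electronic energy between the minima at the two ends of the path at ωB97X-D/def2-TZVP//B3LYP-D3(BJ)/def2-SVP in the gas phase.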